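`COC(=O)[CH:6]=[N+:3]=[N-:9].CC(C)[C:5]#[CH:8]`

This discussion concerns a family of additions in which a diazo compound meets one and the same alkyne, `[CH:8]#[C:5]C(C)C`. In that alkyne C5 bears the isopropyl group and C8, the terminal carbon, bears a hydrogen. On the diazo side the carbon is C6, the central nitrogen is N3 and the terminal nitrogen is N9, and the group on C6 is what varies from member to member. The methoxycarbonyl member, `COC(=O)C=[N+]=[N-]`, can stand for the arrangement, and its reaction is drawn as `COC(=O)[CH:6]=[N+:3]=[N-:9].CC(C)[C:5]#[CH:8]>>COC(=O)[C@@H:6]1[N:3]=[N:9][CH:8]=[C:5]1C(C)C`.

In each member two bonds form in the same step, C6-C5 and N9-C8, and the reacting atoms make up a ring of five atoms at the transition state: C6, N3, N9, C8 and C5. As drawn, C6-N3 drops to a single bond, and the triple bond between C5 and C8 appears as a double bond in the product. The varied group therefore sits directly on a reacting atom, and in the new ring it stands on the carbon next to C5 and its isopropyl group. As drawn, the five members fall into three sets: the hydrogen member; the two members with an alkyl group, methyl and ethyl; and the two members with a carbonyl carbon joined to C6, methoxycarbonyl and acetyl.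

From the structures alone, the forecaster reasoned that the reaction would be driven by the filled orbital of the diazo compound acting on the empty orbital of the alkyne. It expected that anything lowering that filled orbital or stabilising the dipole in its ground state would raise the barrier. The hydrogen member should have the lowest barrier, with the smallest dipole and nothing large beside the isopropyl group. The methyl group was expected to help electronically, but its contact with the isopropyl group should bring a net increase. The ethyl group should behave much like methyl and take up more room, and it should therefore sit just above the methyl member. The forecaster argued that the two carbonyl groups would pull electron density from the diazo carbon and stabilise the reactant, and that this conjugation would be partly given up at the transition state. The methoxycarbonyl group was expected to deactivate less than the acetyl group, and the acetyl member should therefore have the highest barrier of the five.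

The barriers now need a common footing: unless something else is named, an energy here is an electronic energy at ωB97M-V/def2-TZVP on geometries from B3LYP-D3(BJ)/def2-SVP in the gas phase and a barrier is counted from the separated molecules. On the ordering of the five barriers, the blind forecast that the barriers would rise in the order the hydrogen member, the methyl member, the ethyl member, the methoxycarbonyl member and the acetyl member does not hold: in rising order of the barrier in electronic energy above the separated molecules at ωB97M-V/def2-TZVP//B3LYP-D3(BJ)/def2-SVP in the gas phase: the ethyl member, 15.8 kcal/mol, and the methyl member, 16.4 kcal/mol, about the same; the hydrogen member, 18.3 kcal/mol, and the acetyl member, 18.9 kcal/mol, about the same; the methoxycarbonyl member, 20.0 kcal/mol. The calculation finds a range of 4.2 kcal/mol between the lowest and the highest value of the barrier in electronic energy above the separated molecules at ωB97M-V/def2-TZVP//B3LYP-D3(BJ)/def2-SVP in the gas phase in the series.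

Now the reaction energies. In rising order of the reaction energy in electronic energy between the separate, relaxed molecules of the two sides at ωB97M-V/def2-TZVP//B3LYP-D3(BJ)/def2-SVP in the gas phase: the ethyl member, -59.1 kcal/mol, and the methyl member, -58.5 kcal/mol, about the same; the hydrogen member, -56.0 kcal/mol; the acetyl member, -49.6 kcal/mol; the methoxycarbonyl member, -48.1 kcal/mol. Does the reaction energy go along with the barrier here? Among the five members, in every pair that differs in both, the lower barrier in electronic energy above the separated molecules at ωB97M-V/def2-TZVP//B3LYP-D3(BJ)/def2-SVP in the gas phase goes with the lower reaction energy between the separate, relaxed molecules of the two sides.

The structures at the transition state come next. By bond order is meant the Wiberg bond order in the IAO basis, by charge the IAO charge, at B3LYP-D3(BJ)/def2-SVP. The transition state is early in all five members. The optimised structures have C6-C5 measuring 2.24 Å at the transition state of the hydrogen member, C6-C5 measuring 2.26 Å at the transition state of the methyl member and C6-C5 measuring 2.29 Å at the transition state of the ethyl member. The two members with a carbonyl carbon on C6 have C6-C5 measuring 2.28 Å at the transition state of the methoxycarbonyl member and C6-C5 measuring 2.29 Å at the transition state of the acetyl member.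

The partner bond is N9-C8. In rising order of the length of N9-C8 at the transition state: the acetyl member, 2.18 Å, and the methoxycarbonyl member, 2.19 Å, about the same; the ethyl member, 2.31 Å, and the hydrogen member, 2.33 Å, and the methyl member, 2.33 Å, about the same. Does the N9-C8 distance at the transition state go along with the barrier? Among the five members, in every pair that differs in both, the lower barrier in electronic energy above the separated molecules at ωB97M-V/def2-TZVP//B3LYP-D3(BJ)/def2-SVP in the gas phase goes with the longer N9-C8 distance at the transition state; in three further pairs the barrier differs though that distance does not. At the transition state of the methoxycarbonyl member, C6-C5 and N9-C8 are about equally far along, and C6-C5 and N9-C8 are about equally far along at the transition state of the acetyl member.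

The remaining quantity is the charge on the atom that carries the varied group. In rising order of the charge on C6 at the transition state: the hydrogen member, -0.30 e; the acetyl member, -0.18 e, and the methoxycarbonyl member, -0.18 e, about the same; the ethyl member, -0.14 e, and the methyl member, -0.13 e, about the same. Does the charge on C6 at the transition state go along with the barrier? Among the five members, in six of the seven pairs that differ in both, the lower barrier in electronic energy above the separated molecules at ωB97M-V/def2-TZVP//B3LYP-D3(BJ)/def2-SVP in the gas phase goes with the less negative charge on C6 at the transition state, in the other one with the more negative; in one further pair the barrier differs though that charge does not.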